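`[CH3:8][OH:7].CCCC[C:4](C)=[O:6]>>[CH2:8]=[O:7].CCCC[C@H:4](C)[OH:6]`

`[CH3:8][OH:7].CC(C)OC[C:4](C)=[O:6]>>[CH2:8]=[O:7].CC(C)OC[C@H:4](C)[OH:6]`

As drawn, from left to right, either reaction is an uncatalysed transfer of two hydrogens from an alcohol to a carbonyl group.

Same in both: the alcohol is methanol, and its carbon C8 and its oxygen O7 each hand over one hydrogen. The partner is a ketone both times, with carbonyl carbon C4, carbonyl oxygen O6 and a methyl group on C4. The bond changes are identical for the two reactions: H8-C8 and O7-H7 break, H8-C4 and H7-O6 form. So H8 goes from carbon to carbon and H7 from oxygen to oxygen. C8-O7 rises to a double bond and C4-O6 drops to a single bond.

Now the one change. C4 also carries a methylene carbon, and the variation sits there. In the propyl member that methylene bears a propyl group, which makes the ketone's long side a plain butyl chain. In the isopropoxy member it bears an isopropoxy group, attached through the ether oxygen. The changed group therefore stands on the atom next to C4, and none of the four bonds touches it.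

Products: methanol becomes formaldehyde in both, and each ketone becomes a secondary alcohol, with the former H8 on C4 and the former H7 on O6.

Two barriers that lie 1.0 kcal/mol or less apart count as too close to call; both media use one set of geometries, optimised in the gas phase; the two barriers have the same kind of zero: the separated molecules; every barrier below is an electronic energy at B3LYP-D3(BJ)/def2-SVP.

The propyl member's barrier stands at 24.4 kcal/mol and the isopropoxy member's at 22.0 kcal/mol in the gas phase; the isopropoxy member's is the lower by 2.4 kcal/mol.

For the propyl member the barrier in a conductor-like polarizable continuum model of toluene is 25.7 kcal/mol, for the isopropoxy member it is 23.4 kcal/mol, a gap of 2.3 kcal/mol with the isopropoxy member as the lower.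

With the change of medium the propyl member's barrier moves by +1.3 kcal/mol and the isopropoxy member's by +1.4 kcal/mol; with its sign, as the isopropoxy member's barrier less the propyl member's, the gap reads -2.4 kcal/mol and then -2.3 kcal/mol: a move of 0.1 kcal/mol.

Among 250 counted pairs that 226 reactions of the class form, 1.4 kcal/mol is the median size of a barrier's move and 0.2 kcal/mol that of a gap's; eight of ten gaps move by 0.5 kcal/mol or less; the order that is called in the gas phase, in 136 pairs, stands in the conductor-like model of toluene in 121, is turned round in none and is too close to call in 15; this pair is among those counted.

As for a further pair of this class, take the gap in the gas phase as the estimate of the gap in the conductor-like model of toluene, usually to within 0.5 kcal/mol; a barrier by itself moves by 1.4 kcal/mol in the median, at least twice as far as a gap (0.2 kcal/mol); what is counted is what the change of medium does to a pair's gap, not the error of the continuum model.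

This pair's gap moves by 0.1 kcal/mol, within the allowance of 0.5 kcal/mol; and the order stands: the lower barrier is the isopropoxy member's in the gas phase and in the conductor-like model of toluene.

How often such an estimate holds was counted on some computed cases of the class; for further cases it may hold less often.

Outside that comparison, on the same geometries, the more reliable ωB97M-V/def2-TZVP gives gas-phase barriers of 33.2 kcal/mol for the propyl member and 31.2 kcal/mol for the isopropoxy member.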